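`c1ccc([C:10]2=[C:1](C3CCC3)[C:3](=[O:9])[C:8](=[O:6])[O:2]2)cc1>>[O+:6]#[C-:8].c1ccc([C:10](=[O:2])[C:1](C2CCC2)=[C:3]=[O:9])cc1`

`COC(OC)[C:1]1=[C:10](c2ccccc2)[O:2][C:8](=[O:6])[C:3]1=[O:9]>>COC(OC)[C:1]([C:10](c1ccccc1)=[O:2])=[C:3]=[O:9].[C-:8]#[O+:6]`

As drawn, from left to right, either reaction is a loss of carbon monoxide from a furan-2,3-dione to an alpha-oxoketene.

The cyclobutyl member and the dimethoxymethyl member start from the same five-membered ring, built from one oxygen atom and four carbon atoms. Its atoms run in the order O2, C8, C3, C1, C10, and C10 closes the ring back to O2. C8 carries the carbonyl oxygen O6 and, with O2, makes up a cyclic ester group. C3 carries the carbonyl oxygen O9 and is a ketone carbon, so the two carbonyl groups stand on adjacent ring atoms. C10 bears a phenyl group, and a double bond joins C10 to C1. In both reactions two bonds break, O2-C8 and C8-C3, which opens the ring and frees C8 with O6. As drawn, O2-C10 rises to a double bond, C1-C10 drops to a single bond, C3-C1 rises to a double bond, and C8-O6 rises to a triple bond. The one group that differs stands on C1: the cyclobutyl member has a cyclobutyl ring there, and the dimethoxymethyl member has a carbon bearing two methoxy groups and one hydrogen. C1 is thus next to C3, an atom that loses a bond, and it keeps its bond to the group in both reactions. The products are carbon monoxide, made of C8 and O6, and an open-chain molecule in which C1 carries the varied group, the ketene unit of C3 and O9, and the carbonyl carbon C10 with O2 and the phenyl group.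

The two barriers have one kind of zero: the reactant at its lowest located minimum; the energies in both media rest on the geometries optimised in the gas phase; the numbers compared are electronic energies at B3LYP-D3(BJ)/def2-SVP; a gap is called only where it is larger than 1.0 kcal/mol. For the cyclobutyl member the barrier in the gas phase is 34.2 kcal/mol, for the dimethoxymethyl member it is 33.3 kcal/mol; with 0.9 kcal/mol between the two, the barriers are too close to call. The barriers in a conductor-like polarizable continuum model of toluene are 35.8 kcal/mol for the cyclobutyl member and 34.7 kcal/mol for the dimethoxymethyl member; between the two lies a gap of 1.1 kcal/mol, the dimethoxymethyl member being the lower. The change from the gas phase to the conductor-like model of toluene moves the cyclobutyl member's barrier by +1.6 kcal/mol and the dimethoxymethyl member's by +1.4 kcal/mol; with its sign, as the dimethoxymethyl member's barrier less the cyclobutyl member's, the gap reads -0.9 kcal/mol and then -1.1 kcal/mol: a move of 0.2 kcal/mol. Taking the counted pairs of the class together, 345 pairs of 238 reactions, a single barrier moves by a median of 1.6 kcal/mol, the gap of a pair by a median of 0.2 kcal/mol, signs left aside; eight of ten gaps keep within 0.5 kcal/mol; the order that is called in the gas phase, in 196 pairs, stands in the conductor-like model of toluene in 185, is turned round in none and is too close to call in 11; the count holds this pair too. Turning to a further pair of the class, what the gap is in the gas phase serves as the estimate in the conductor-like model of toluene, and 0.5 kcal/mol is what eight of ten keep within; the barriers themselves move at least twice as far: 1.6 kcal/mol in the median against 0.2 kcal/mol; how true the continuum model is lies outside these numbers. With 0.2 kcal/mol, the move of this pair's gap lies within the 0.5 kcal/mol that eight of ten keep; the order of the two is too close to call in the gas phase and called in the conductor-like model of toluene, with the dimethoxymethyl member the lower.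

How often such an estimate holds was counted on some computed cases of the class; for further cases it may hold less often.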